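`COC/[CH:4]=[S+:8]/[O-:5].C[C:2]#[C:9]Br>>COC[C@@H:4]1[S:8][O:5][C:9](Br)=[C:2]1C`

`COC/[CH:4]=[S+:8]/[O-:5].C[C:2]#[C:9]c1ccoc1>>COC[C@H:4]1[S:8][O:5][C:9](c2ccoc2)=[C:2]1C`

The two reactions drawn here belong to one class: read from left to right, each is a 1,3-dipolar cycloaddition of a sulfine (a thiocarbonyl oxide) to an alkyne.

In the bromo member and the 3-furyl member alike, the sulfine is the same molecule: C4 carries one hydrogen and a methoxymethyl group and is double-bonded to S8, and S8 carries O5, with a plus charge drawn on sulfur and a minus charge on oxygen. The alkyne in each has a methyl group on C2, and C2 is triple-bonded to C9. Two bonds form in both reactions: C4-C2 and O5-C9. C4-S8 drops to a single bond, and the triple bond C2-C9 becomes a double bond. The group that is changed sits on C9, an atom that gains a bond: the bromo member has a bromine atom there, the 3-furyl member a 3-furyl group, a furan ring bonded to C9 through one of its carbons. Each product is a neutral five-membered ring running C4, S8, O5, C9, C2 and back to C4, with sulfur and oxygen bonded to each other. In it, C9 holds O5, the double bond to C2 and the changed group; C2 keeps its methyl group; C4 keeps its hydrogen and methoxymethyl group and is bonded to S8 and C2.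

Gaps of 1.0 kcal/mol or less are left uncalled; every barrier below is an electronic energy at B3LYP-D3(BJ)/def2-SVP; a barrier means, for both members, the height above the separated molecules; both media are asked on one set of geometries, optimised in the gas phase.

In the gas phase, the bromo member has a barrier of 14.2 kcal/mol and the 3-furyl member one of 12.0 kcal/mol: the 3-furyl member has the lower one, by 2.2 kcal/mol.

The bromo member comes to a barrier of 15.2 kcal/mol in a conductor-like polarizable continuum model of toluene, the 3-furyl member to one of 13.4 kcal/mol; the 3-furyl member's is the lower by 1.8 kcal/mol.

Between the gas phase and the conductor-like model of toluene the two barriers move by +1.0 kcal/mol (the bromo member) and +1.4 kcal/mol (the 3-furyl member); the 3-furyl member's barrier less the bromo member's makes a gap of -2.2 kcal/mol before the change and of -1.8 kcal/mol after, a move of 0.4 kcal/mol.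

Taking the counted pairs of the class together, 562 pairs of 457 reactions, 1.6 kcal/mol is the median size of a barrier's move and 0.2 kcal/mol that of a gap's; eight of ten gaps move by 0.5 kcal/mol or less; among the 276 pairs with a called gap in the gas phase the order is the same in the conductor-like model of toluene for 243, the other way round for none and too close to call for 33; this pair is among those counted.

Turning to a further pair of the class, the gap in the conductor-like model of toluene is estimated as the gap in the gas phase, plus or minus 0.5 kcal/mol in eight cases of ten; against a gap's 0.2 kcal/mol, a barrier's own median move is 1.6 kcal/mol: twice as much or more; how true the continuum model is lies outside these numbers.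

This pair's own move of the gap, 0.4 kcal/mol, lies within the 0.5 kcal/mol of eight in ten; the order of the two holds, with the 3-furyl member the lower in the gas phase as in the conductor-like model of toluene.

How often such an estimate holds was counted on some computed cases of the class; for further cases it may hold less often.

The def2-SVP basis is too small for the bonds of oxidised sulfur. Outside that comparison, on the same geometries, the more reliable ωB97M-V/def2-TZVP gives gas-phase barriers of 25.7 kcal/mol for the bromo member and 23.3 kcal/mol for the 3-furyl member.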